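`CC(C)[C:2](C(C)C)=[C:8]=O.[CH:7]#[CH:3]`

What has to be made and broken among C2, C8, C7 and C3 in `CC(C)[C:2](C(C)C)=[C:8]=O.[CH:7]#[CH:3]>>CC(C)[C:2]1(C(C)C)[C:8](=O)[CH:7]=[CH:3]1`?

The step drawn here, read from left to right, is a [2+2] cycloaddition of a ketene with an alkyne to a cyclobutenone.

Two bonds form: C2-C3 and C8-C7. Neither of the two reactants loses a pair of atoms outright. C2-C8, double in the ketene `CC(C)C(=C=O)C(C)C`, drops to a single bond. C7-C3, triple in `C#C`, is a double bond in the product.

What sits at each reacting atom? C2 carries two isopropyl groups, each joined through the carbon that bears its two methyl groups. C8 carries a doubly bonded oxygen atom and nothing else beyond C2. C7 and C3 carry one hydrogen atom each.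

What does the new skeleton look like? The product `CC(C)[C:2]1(C(C)C)[CH:3]=[CH:7][C:8]1=O` has a four-membered ring of carbon atoms, linked in the order C2, C8, C7, C3. In that ring C8 is a ketone carbon, and C2 is the atom holding the isopropyl groups.

The structures are the gas-phase ones throughout, and a solvent model is laid on them in single-point calculations; barriers are told in electronic energy, at B3LYP-D3(BJ)/def2-SVP; barriers are heights above the separated molecules.

From the gas phase to a conductor-like polarizable continuum model of acetonitrile this step's barrier goes from 25.3 kcal/mol to 23.6 kcal/mol; that makes a shift of -1.7 kcal/mol.

Looking at all 80 counted steps of this class, the same change of medium shifts the barrier by -1.7 kcal/mol in the median, and by -3.2 kcal/mol to -0.4 kcal/mol in eight of ten; this step belongs to those counted and lies within that span.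

Turning to a further step of this class, the barrier in the conductor-like model of acetonitrile is estimated as the one in the gas phase less 1.7 kcal/mol; the margin on that is 1.5 kcal/mol, the farthest that the span runs from its median; the margin tells how well the one medium's barrier can stand in for the other's, nothing on the continuum model's accuracy; at 1.5 kcal/mol the margin is over half of the median's 1.7 kcal/mol: the rule says which way the barrier shifts rather than how far.

Put to this step, the rule gives 25.3 kcal/mol less 1.7 kcal/mol, or 23.6 kcal/mol: to the tenth the barrier computed in the conductor-like model of acetonitrile; with nothing taken off the gap would be 1.7 kcal/mol. With the geometries unchanged, a better level, ωB97M-V/def2-TZVP, gives this step a gas-phase barrier of 33.6 kcal/mol.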